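Start from `N#C[C:6]([CH:2]=[CH2:8])=[CH2:3].c1csc([CH:1]=[O:5])c1>>N#C[C:6]1=[CH:2][CH2:8][O:5][C@H:1](c2cccs2)[CH2:3]1`: the bonds to make are C3-C1 and C8-O5. As drawn, from left to right, this step is a hetero-Diels-Alder reaction of a diene with a heterodienophile. On the left, `[CH2:8]=[CH:2][C:6](=[CH2:3])C#N` is the diene: a chain of four carbons, C3, C6, C2 and C8, drawn with double bonds at C3-C6 and C2-C8. Its partner `[O:5]=[CH:1]c1cccs1` is the heterodienophile: an aldehyde whose carbon C1 is double-bonded to O5 and attached to a thiophene ring at the carbon next to sulfur. C3 and C8 are both methylene ends, each with two hydrogens. C2 carries one hydrogen and C6 carries the cyano group. C1 carries one hydrogen besides the thiophene ring, and O5 has no neighbour beyond C1. On the right, `N#C[C:6]1=[CH:2][CH2:8][O:5][C@H:1](c2cccs2)[CH2:3]1` is a single molecule with a six-membered ring running O5, C1, C3, C6, C2, C8 and back to O5. Nothing is gone outright: no two atoms joined on the left are separated on the right. C1-O5, C3-C6 and C2-C8 each drop to a single bond, and C6-C2 rises to a double bond. C1 is a stereocentre in the product, drawn with one configuration. Reaction energies are differences between the separate, relaxed molecules of the two sides; the comparison is of electronic energies in the gas phase; one set of geometries, optimised at B3LYP-D3(BJ)/def2-SVP, serves both levels. For this step the calculation gives a reaction energy of -16.5 kcal/mol at B3LYP/def2-SVP and of -22.6 kcal/mol at B3LYP-D3(BJ)/def2-SVP; that is a shift of -6.1 kcal/mol. For this class (648 counted steps), the median shift is -6.7 kcal/mol and eight of ten fall between -8.3 kcal/mol and -5.1 kcal/mol; this step, one of those counted, lies inside that span. For a further step in this class, its reaction energy at B3LYP/def2-SVP less 6.7 kcal/mol stands for the one at B3LYP-D3(BJ)/def2-SVP, with a margin of 1.6 kcal/mol, as far as that span reaches from the median; the margin tells how well the one level can stand in for the other in this class, not how accurate either is. Worked on this step, -16.5 kcal/mol less 6.7 kcal/mol makes -23.2 kcal/mol; the value computed at B3LYP-D3(BJ)/def2-SVP is -22.6 kcal/mol, 0.6 kcal/mol away, inside the margin.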